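One bond has to be made in `C/[CH:7]=[CH:9]/[CH:3]=[CH:2]\[C:6](c1ccoc1)=[C:1]=O>>C[C@H:7]1[CH:9]=[CH:3][CH:2]=[C:6](c2ccoc2)[C:1]1=O`: C1-C7 forms, and no bond breaks. The remainder of the change is a shift of the drawn double bonds along the carbon chain. C9-C7 drops to a single bond, C2-C3 drops to a single bond, and C1-C6 drops to a single bond. C3-C9 rises to a double bond, and C6-C2 rises to a double bond. The groups on the reacting atoms are easy to read off the drawing: C7 bears the methyl group, C1 is the ketene carbon bonded to oxygen, and C6, next to C1, bears the furan ring.

The step drawn here, read from left to right, is a six-electron ring closure of a dienylketene to a cyclohexa-2,4-dienone.

The drawing settles which bonds change, and it leaves the manner of the change open. Throughout, the charges are IAO charges and the bond orders are of Wiberg's kind, in the IAO basis, at B3LYP-D3(BJ)/def2-SVP. How long is C1-C7 at the saddle point, and how far has it come? Do the shifting double bonds keep pace with the new bond? Does charge move between C1 and C7? Does the path pass through one stage or through several?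

Begin with the new bond. The saddle point shows C1-C7 measuring 2.26 Å at the transition state, and the finished ring has C1-C7 measuring 1.54 Å at the product end of the path. For the same saddle point, the calculation assigns a bond order of 0.25 for C1-C7 at the transition state, and C1-C7 has covered 24% of the way to its product bond order.

Now the chain around it. Of the bonds drawn single in the reactant, the transition state has a bond order of 1.22 for C6-C2 and a bond order of 1.24 for C3-C9. Of those drawn double, it has a bond order of 1.42 for C1-C6, a bond order of 1.60 for C2-C3 and a bond order of 1.59 for C9-C7.

What of the two atoms that join, each compared with itself? The ketene carbon appears as C1 with a charge of 0.44 e at the reactant end of the path and C1 with a charge of 0.38 e at the transition state. The methyl-bearing carbon appears as C7 with a charge of -0.11 e at the reactant end of the path and C7 with a charge of -0.14 e at the transition state.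

Where does this structure lie between reactant and product? The saddle point is early, and the path runs in one stage.

That leaves the energies, and they need a convention: unless something else is named, an energy here is a free energy (low modes after Grimme, 1 M) at ωB97M-V/def2-TZVP on geometries from B3LYP-D3(BJ)/def2-SVP in the gas phase, and a barrier is counted from the reactant at its lowest located minimum. How high is the climb? The step comes out with a 12.2 kcal/mol barrier in free energy (low modes after Grimme, 1 M) above the reactant at its lowest located minimum at ωB97M-V/def2-TZVP//B3LYP-D3(BJ)/def2-SVP in the gas phase. And where does it end? Its far side stands at a reaction energy in free energy (low modes after Grimme, 1 M) between the separate, relaxed molecules of the two sides at ωB97M-V/def2-TZVP//B3LYP-D3(BJ)/def2-SVP in the gas phase that comes to -25.5 kcal/mol.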